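Let us start with the bonds that change, read straight off the drawing: `CC[N:2](O)[O:7][CH3:9]>>CC[N+:2](O)([O-:7])[CH3:9]`. We have an amine nitrogen carrying an ethyl group, a hydroxyl group and a methoxy group, and on the other side an ammonium nitrogen carrying ethyl, hydroxyl, methyl and an oxide oxygen. C9-N2 forms and C9-O7 breaks, and the reacting atoms make a ring of three atoms at the transition state.

Atom by atom, the IAO charge, at B3LYP-D3(BJ)/def2-SVP, in e at the reactant end of the path, then at the transition state, then at the product end: N2 0.08, 0.22, 0.43; C9 -0.17, -0.14, -0.29; O7 -0.33, -0.56, -0.59.

O7 is the methoxy oxygen, the atom between nitrogen and methyl carbon in the reactant and the oxide drawn with a formal negative charge in the product, and among the labelled atoms O7 has become more negative by 0.23 e on the way to the transition state, more than any other. N2 is the nitrogen that holds the ethyl and hydroxyl groups throughout and is drawn with a formal positive charge in the product, and the largest shift toward positive charge among the labelled atoms on the way to the transition state is N2's: 0.14 e. By the transition state about half of the shift in charge on the labelled atoms has taken place.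

Once more in the order reactant end of the path, transition state, product end, the bonds that change have these Wiberg orders (IAO basis, at B3LYP-D3(BJ)/def2-SVP): C9-N2 0.01, 0.49, 0.93; C9-O7 0.96, 0.39, 0.06; N2-O7 0.96, 1.09, 1.27.

A synchronicity of 1 would mean that the bonds that form or break (C9-N2 and C9-O7) have all gone through the same share of their change in bond order at the transition state; it is 0.90, and the bonds that only change their order are not counted in it. The Wiberg orders of an atom's own changing bonds, summed at the reactant end of the path, then at the transition state, then at the product end: O7 (C9-O7 and N2-O7): 1.92, 1.48, 1.33, with a value at the transition state that is neither its lowest nor its highest by as much as 0.10; N2 (C9-N2 and N2-O7): 0.97, 1.58, 2.20, with a value at the transition state that is neither its lowest nor its highest by as much as 0.10.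

For this walk of the methyl group from oxygen to the neighbouring nitrogen, the calculation gives us a barrier in electronic energy above the minimum at the reactant end of the path at ωB97M-V/def2-TZVP//B3LYP-D3(BJ)/def2-SVP in the gas phase that comes to 71.3 kcal/mol.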